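Bonds to make and break, reading from `CO[c:8]1[cH:2][cH:3]o[cH:6]1.Fc1c(F)c(F)c(C[CH:7]=[O:1])c(F)c1F>>CO[C:8]1=[CH:2][C@@H:3]2O[C@H:6]1[O:1][C@H:7]2Cc1c(F)c(F)c(F)c(F)c1F`: C3-C7 and C6-O1 are the new ones, and nothing is lost outright. In the five-membered ring of the left-hand molecule, C3 and C6 are the two carbons bonded to the ring oxygen, and the methoxy group stands on C8. The partner brings the aldehyde unit, C7 and O1, with a methylene linking C7 to a ring carrying five fluorines. C7-O1 drops to a single bond. C3-C2 and C8-C6 drop to single bonds, and C2-C8 rises to a double bond. In the drawn product, C3 and C6 are bridged three ways: by the ring oxygen, by C2 and C8, and by O1 and C7. The step drawn here, read from left to right, is a hetero-Diels-Alder reaction of a diene with a heterodienophile. At the saddle point the reacting atoms form a ring of six atoms, and its shape is exo.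

The saddle point and the minima on both sides were optimised at B3LYP-D3(BJ)/def2-SVP in the gas phase; every other level here is a single point on those geometries. Open questions for later me: how far does the barrier differ from level to level, and on which side of zero does the reaction energy land at each one?

What follows is electronic energy at B3LYP-D3(BJ)/def2-SVP in the gas phase, with each barrier counted from the separated molecules, wherever nothing else is named. The dispersion term comes up straight away: at B3LYP-D3(BJ)/def2-SVP, in electronic energy, the D3(BJ) dispersion term lowers the barrier, counted from the separated molecules, by 8.4 kcal/mol. Now dispersion and basis set both change: going from B3LYP-D3(BJ)/def2-SVP to B3LYP/6-31G(d)//B3LYP-D3(BJ)/def2-SVP, in electronic energy in the gas phase, raises the barrier, counted from the separated molecules, by 6.9 kcal/mol. With the basis set as the one change, going from B3LYP-D3(BJ)/def2-SVP to B3LYP-D3(BJ)/def2-TZVP//B3LYP-D3(BJ)/def2-SVP, in electronic energy in the gas phase, raises the barrier, counted from the separated molecules, by 4.4 kcal/mol. A different functional and basis set come next: going from B3LYP-D3(BJ)/def2-SVP to M06-2X/6-31G(d)//B3LYP-D3(BJ)/def2-SVP, in electronic energy in the gas phase, moves the barrier, counted from the separated molecules, by 0.0 kcal/mol: the two values count as about the same. Then a third functional: going from B3LYP-D3(BJ)/def2-SVP to PBE0-D3(BJ)/def2-TZVP//B3LYP-D3(BJ)/def2-SVP, in electronic energy in the gas phase, moves the barrier, counted from the separated molecules, by 0.1 kcal/mol: the two values count as about the same.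

Now the barriers themselves, in the same order. The starting value is a barrier of 19.9 kcal/mol at B3LYP-D3(BJ)/def2-SVP in the gas phase, in electronic energy, above the separated molecules. Next comes a barrier of 28.3 kcal/mol at B3LYP/def2-SVP//B3LYP-D3(BJ)/def2-SVP in the gas phase, in electronic energy, above the separated molecules. Then there is a barrier of 26.8 kcal/mol at B3LYP/6-31G(d)//B3LYP-D3(BJ)/def2-SVP in the gas phase, in electronic energy, above the separated molecules. The basis set step brings a barrier of 24.3 kcal/mol at B3LYP-D3(BJ)/def2-TZVP//B3LYP-D3(BJ)/def2-SVP in the gas phase, in electronic energy, above the separated molecules. The remaining two entries are a barrier of 19.9 kcal/mol at M06-2X/6-31G(d)//B3LYP-D3(BJ)/def2-SVP in the gas phase, in electronic energy, above the separated molecules and a barrier of 20.0 kcal/mol at PBE0-D3(BJ)/def2-TZVP//B3LYP-D3(BJ)/def2-SVP in the gas phase, in electronic energy, above the separated molecules.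

On to the reaction energies, same order again. The step starts from a reaction energy of -2.2 kcal/mol at B3LYP-D3(BJ)/def2-SVP in the gas phase, in electronic energy, between the separate, relaxed molecules of the two sides. Next comes a reaction energy of 5.7 kcal/mol at B3LYP/def2-SVP//B3LYP-D3(BJ)/def2-SVP in the gas phase, in electronic energy, between the separate, relaxed molecules of the two sides. After that stands a reaction energy of 3.3 kcal/mol at B3LYP/6-31G(d)//B3LYP-D3(BJ)/def2-SVP in the gas phase, in electronic energy, between the separate, relaxed molecules of the two sides, and then a reaction energy of 3.0 kcal/mol at B3LYP-D3(BJ)/def2-TZVP//B3LYP-D3(BJ)/def2-SVP in the gas phase, in electronic energy, between the separate, relaxed molecules of the two sides. The final pair is a reaction energy of -9.6 kcal/mol at M06-2X/6-31G(d)//B3LYP-D3(BJ)/def2-SVP in the gas phase, in electronic energy, between the separate, relaxed molecules of the two sides and a reaction energy of -6.2 kcal/mol at PBE0-D3(BJ)/def2-TZVP//B3LYP-D3(BJ)/def2-SVP in the gas phase, in electronic energy, between the separate, relaxed molecules of the two sides.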